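For the step `CC(C)(C)/[CH:2]=[N+:7](/C)[O-:5].FC[C:8]#[CH:6]>>CC(C)(C)[C@H:2]1[N:7](C)[O:5][CH:6]=[C:8]1CF`, what does the barrier come to at each of four levels of theory, and what does each move away from the level of the geometries do to it?

The bonds to be made are C2-C8 and O5-C6, and no bond has to break as drawn. C2 carries the tert-butyl group and is drawn double-bonded to N7, which bears the methyl group and O5, with a formal plus charge on N7 and a formal minus charge on O5. C8 carries the fluoromethyl group and is triple-bonded to the terminal carbon C6. C2-N7 drops to a single bond, and C8-C6 drops to a double bond. The product is a five-membered ring of C2, N7, O5, C6 and C8, with no formal charges left. The step drawn here, read from left to right, is a 1,3-dipolar cycloaddition of a nitrone to an alkyne.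

The saddle point, where the reacting atoms form a ring of five atoms, and the minima on both sides were optimised at B3LYP-D3(BJ)/def2-SVP. Every other level is a single point on those geometries. Two things stay open. What does each of these levels do to the barrier, in which direction and by how much? And what barrier and reaction energy does each of them give?

The setting, unless another is named: electronic energy, B3LYP-D3(BJ)/def2-SVP, the gas phase, with a barrier measured from the separated molecules.

Take B3LYP-D3(BJ)/def2-TZVP, which keeps the functional of the geometries and has another basis set. In electronic energy in the gas phase, the change from B3LYP-D3(BJ)/def2-SVP to B3LYP-D3(BJ)/def2-TZVP//B3LYP-D3(BJ)/def2-SVP raises the barrier, counted from the separated molecules, by 5.9 kcal/mol. Next comes M06-2X/6-31G(d), with another functional and another basis set. In electronic energy in the gas phase, the change from B3LYP-D3(BJ)/def2-SVP to M06-2X/6-31G(d)//B3LYP-D3(BJ)/def2-SVP moves the barrier, counted from the separated molecules, by 1.0 kcal/mol: the two values count as about the same. One move remains. In electronic energy in the gas phase, the change from B3LYP-D3(BJ)/def2-SVP to ωB97X-D/6-311+G(d,p)//B3LYP-D3(BJ)/def2-SVP raises the barrier, counted from the separated molecules, by 6.0 kcal/mol.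

Now the barriers themselves. Reaching the saddle point, with its two new bonds under construction, costs the pair a barrier of 8.0 kcal/mol at B3LYP-D3(BJ)/def2-SVP in the gas phase, in electronic energy, above the separated molecules. In the order used for the shifts, the next value is a barrier of 13.9 kcal/mol at B3LYP-D3(BJ)/def2-TZVP//B3LYP-D3(BJ)/def2-SVP in the gas phase, in electronic energy, above the separated molecules. The saddle point then stands at a barrier of 9.0 kcal/mol at M06-2X/6-31G(d)//B3LYP-D3(BJ)/def2-SVP in the gas phase, in electronic energy, above the separated molecules. The series closes with a barrier of 14.0 kcal/mol at ωB97X-D/6-311+G(d,p)//B3LYP-D3(BJ)/def2-SVP in the gas phase, in electronic energy, above the separated molecules.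

What remains is the other end of the path, the closed ring set against the two starting molecules. For this change the calculation has a reaction energy of -54.4 kcal/mol at B3LYP-D3(BJ)/def2-SVP in the gas phase, in electronic energy, between the separate, relaxed molecules of the two sides. The next entry for the ring is a reaction energy of -45.2 kcal/mol at B3LYP-D3(BJ)/def2-TZVP//B3LYP-D3(BJ)/def2-SVP in the gas phase, in electronic energy, between the separate, relaxed molecules of the two sides. Then comes a reaction energy of -59.7 kcal/mol at M06-2X/6-31G(d)//B3LYP-D3(BJ)/def2-SVP in the gas phase, in electronic energy, between the separate, relaxed molecules of the two sides. The series closes with a reaction energy of -52.2 kcal/mol at ωB97X-D/6-311+G(d,p)//B3LYP-D3(BJ)/def2-SVP in the gas phase, in electronic energy, between the separate, relaxed molecules of the two sides.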